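Faced with `CCC[C:5](=[O:9])[CH:6]=[C:7]=[O:1].[CH:4]#[CH:2]>>CCC[c:5]1[o:9][cH:4][cH:2][c:7](=[O:1])[cH:6]1`, the forecaster thought of a four-atom chain from O9 through C5 and C6 to C7 closing onto the alkyne. The step drawn here, read from left to right, is a [4+2] cycloaddition of an alpha-oxoketene with an alkyne to a 4H-pyran-4-one. Partner A is `CCC[C:5](=[O:9])[CH:6]=[C:7]=[O:1]`, which bears O1, C5, C6, C7 and O9, and partner B is `[CH:4]#[CH:2]`, which bears C2 and C4.

What can be read off with certainty? C5 carries a propyl group and a double bond to O9. C7 is joined by double bonds to both C6 and O1. Two bonds form, O9-C4 and C7-C2. The drawn product holds a six-membered ring. Nothing drawn tells how long the two new contacts are at the transition state, where that state sits on the path, or how high it lies. Those three questions have to be answered by other means.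

The forecaster reasoned that C7 would be the strongly electrophilic site. It reasoned that an alkyne carbon should attack there readily, so C7-C2 should stand close to bonding distance at the transition state. The forecaster judged that O9 would be a poor nucleophile toward C4, so O9-C4 should stay much longer. The forecaster argued that an alkyne with no polar substituent would be a reluctant reactant, and it reasoned that the reactive ketene carbon should still ease the climb. The forecaster expected a strongly downhill step, and it expected that drive and the lagging O9-C4 bond to place the transition state early.

Start with the distances, the plainest thing to check. The calculation gives O9-C4 measuring 1.35 Å at the product end of the path and O9-C4 measuring 2.17 Å at the transition state. The forecast of 2.60 Å for O9-C4 was 0.43 Å too long. The optimised structures have C7-C2 measuring 1.47 Å at the product end of the path and C7-C2 measuring 2.11 Å at the transition state. On the carbon-carbon contact, the forecast of 2.05 Å for C7-C2 was 0.06 Å too short, which counts as a hit.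

How much bond stands at those distances? Here by bond order is meant the Wiberg bond order in the IAO basis, by charge the IAO charge, at B3LYP-D3(BJ)/def2-SVP. The bond order of O9-C4 at the transition state, 0.20, is smaller than that of C7-C2, 0.31. Within partner A the calculation has a C5-C6 bond order of 1.21 at the transition state, an O9-C5 bond order of 1.61 and a C6-C7 bond order of 1.45. At the ketene end stands a C7-O1 bond order of 1.96. Partner B has a C4-C2 bond order of 2.56.

How far along the way are the two new bonds? O9-C4 has covered 17% of the way to its product bond order, and C7-C2 has covered 29% of the way to its product bond order. On average the two forming bonds stand at 23% of their change in bond order, with a synchronicity of 0.74 at the transition state. As for the place of this structure on the path, the blind forecast that the transition state would be early holds: the transition state is early. The path runs in one stage.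

Which way has charge moved by then? Partner A has taken up 0.11 e of charge at the transition state, and partner B has given up 0.11 e of charge at the transition state. At C4 the calculation has C4 with a charge of -0.20 e at the reactant end of the path and C4 with a charge of -0.05 e at the transition state. Which pair of frontier orbitals stands closer? The gap from the HOMO of partner A to the LUMO of partner B at B3LYP-D3(BJ)/def2-SVP, 7.9 eV, is larger than the gap from the HOMO of partner B to the LUMO of partner A at B3LYP-D3(BJ)/def2-SVP, 6.3 eV.

That leaves the energy, and its convention has to be fixed beforehand. Unless something else is named, an energy here is an electronic energy at ωB97M-V/def2-TZVP on geometries from B3LYP-D3(BJ)/def2-SVP in the gas phase, and a barrier is counted from the separated molecules. Between the two ends of the step lies a -58.5 kcal/mol reaction energy in electronic energy between the separate, relaxed molecules of the two sides at ωB97M-V/def2-TZVP//B3LYP-D3(BJ)/def2-SVP in the gas phase. What does it cost to distort each partner for the encounter? The electronic distortion energy of partner B at B3LYP-D3(BJ)/def2-SVP in the gas phase, 7.9 kcal/mol, is smaller than that of partner A, 15.7 kcal/mol. How is the climb built up from there? The 15.7 kcal/mol of electronic energy to distort partner A, the 7.9 kcal/mol of electronic energy to distort partner B and the electronic interaction energy of -9.3 kcal/mol between them add up to the barrier of 14.3 kcal/mol in electronic energy above the separated molecules at B3LYP-D3(BJ)/def2-SVP in the gas phase. One question remains, the height of the step under the stated convention. The answer in the calculation is a 22.2 kcal/mol barrier in electronic energy above the separated molecules at ωB97M-V/def2-TZVP//B3LYP-D3(BJ)/def2-SVP in the gas phase. The blind forecast of 26.0 kcal/mol for the barrier in electronic energy above the separated molecules at ωB97M-V/def2-TZVP//B3LYP-D3(BJ)/def2-SVP in the gas phase was 3.8 kcal/mol too high.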